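Question: for the hydrogen shift `CCOC(=O)[CH2:6]/[CH:4]=[CH:1]\[CH:3]=[CH2:9]>>CCOC(=O)/[CH:6]=[CH:4]\[CH:1]=[CH:3]/[CH3:9]`, what would be foreseen from the structures alone for the barrier, for the two bonds to the migrating hydrogen and for the place of the transition state, and what does the calculation give?

On seeing the structures, the forecaster thought of a thermal hydrogen shift across a diene. The hydrogen H6 sits on the saturated carbon C6, which also carries the ester group, and the chain runs from C6 through C4, C1 and C3 to the methylene end C9. As drawn, H6-C6 breaks and H6-C9 forms, and the two double bonds move over by one position. The forecaster reasoned that the diene would have to fold back about C1-C3 so that C9 could reach the hydrogen on C6.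

On the barrier the forecaster argued from the ester group. It was thought to weaken the bond from C6 to H6 by stabilising whatever character builds up on C6 during the shift. The forecaster also expected the product to be favoured, since its diene would be conjugated with the carbonyl group. Both points should bring the barrier below that of an unsubstituted pentadiene shift. The forecaster then reasoned that counting from the lowest reactant minimum would add something back, because the folded conformer should lie above the extended one.

On the geometry the forecaster pictured a hydrogen bridging the two carbons. It reasoned that the energy released and the help of the ester group should pull the saddle point toward the reactant side. The bond H6-C6 was therefore expected to be stretched only in part, and H6-C9 was expected to be still long. From this the forecaster concluded that the transition state would be early.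

Now the calculation, geometry before energy. The saddle point, with the ester carbonyl group s-cis to the forming C4-C6 double bond, is marked by a single imaginary frequency of 1466i cm-1. The hydrogen starts with H6-C6 measuring 1.10 Å at the reactant end of the path. In the optimised saddle point one finds H6-C9 measuring 1.43 Å at the transition state. The forecast of 1.50 Å for H6-C9 was 0.07 Å too long, which counts as a hit. The other bond to the hydrogen appears as H6-C6 measuring 1.47 Å. For this distance, the forecast of 1.38 Å for H6-C6 was 0.09 Å too short, which counts as a hit.

The height of the barrier comes next, and a convention is needed: what follows is electronic energy at B3LYP-D3(BJ)/def2-TZVP on geometries from B3LYP-D3(BJ)/def2-SVP in the gas phase wherever nothing else is named, with each barrier counted from the reactant at its lowest located minimum. A look across the methods comes before the reference value: a 36.6 kcal/mol barrier in electronic energy above the reactant at its lowest located minimum at ωB97X-D/6-311+G(d,p)//B3LYP-D3(BJ)/def2-SVP in the gas phase is obtained with another functional. The shift itself costs a 34.4 kcal/mol barrier in electronic energy above the reactant at its lowest located minimum at B3LYP-D3(BJ)/def2-TZVP//B3LYP-D3(BJ)/def2-SVP in the gas phase. The blind forecast of 32.0 kcal/mol for the barrier in electronic energy above the reactant at its lowest located minimum at B3LYP-D3(BJ)/def2-TZVP//B3LYP-D3(BJ)/def2-SVP in the gas phase was 2.4 kcal/mol too low.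

What remains is where on the path the saddle point lies. A word on terms: by bond order is meant the Wiberg bond order in the IAO basis, by charge the IAO charge, at B3LYP-D3(BJ)/def2-SVP. For the bond to C9, H6-C9 stands at 48% of its change in bond order at the transition state. For the bond to C6, H6-C6 stands at 54% of its change in bond order. As to the course of the path, along the path the bonds change in one stage. On the position of the saddle point, the blind forecast that the transition state would be early does not hold: the transition state is central.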